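What has to happen between this diazo ketone and this alkyne for a ring to close, and how high is the barrier?

Begin with the ring of atoms in which the bonds change, and read it off the reaction as drawn: `CC(=O)[CH:3]=[N+:1]=[N-:4].COC(=O)[C:8]#[C:7]C(F)(F)F>>COC(=O)[C:8]1=[C:7](C(F)(F)F)[C@H:3](C(C)=O)[N:1]=[N:4]1`. At the saddle point the reacting atoms form a ring of five: C3, N1 and N4 from the diazo compound, C7 and C8 from the alkyne.

Walk along the diazo compound. C3 carries one hydrogen and the acetyl group, and a double bond joins it to N1. N1 bears a formal positive charge, and N4, at the end of the chain, bears a formal negative charge. The two ends of this three-atom chain, C3 and N4, are the atoms that have to reach the other reactant.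

Now the alkyne. A triple bond joins C7 and C8, C7 carries the trifluoromethyl group, and C8 carries the methyl ester group.

Then the right-hand side of the reaction. C3 is bonded to C7 and N4 is bonded to C8, so the carbon with the acetyl group has met the carbon with the trifluoromethyl group, and the end nitrogen has met the carbon with the ester group. The formal charges are gone from the drawing. C3 now has four different neighbours, namely hydrogen, the acetyl carbon, C7 and N1, and the product is drawn with one configuration at that centre. The acetyl, ester and trifluoromethyl groups come through as drawn at the start.

How high is the barrier to this reorganisation?

Energies are electronic, at B3LYP-D3(BJ)/def2-SVP; the barrier is counted from the complex of the two partners; each number in a solvent rests on single points at the gas-phase geometries and is set against the gas phase; 0.5 kcal/mol or less counts as about the same. For the step as drawn, the calculation finds a barrier of 15.1 kcal/mol in the gas phase. In the conductor-like model acetonitrile lowers the barrier by 1.0 kcal/mol and toluene lowers it by 0.5 kcal/mol: the second counts as about the same as in the gas phase. In SMD acetonitrile lowers the barrier by 1.3 kcal/mol and toluene lowers it by 0.6 kcal/mol. Which of the two continuum models is used, the conductor-like one or SMD, moves the barrier by no more than 0.5 kcal/mol for either solvent. Charges are IAO charges. The labelled atoms are C3, the carbon bearing the acetyl group, the two nitrogens N1 and N4, and the alkyne carbons C7 and C8; at them C3-C7 and N4-C8 form, C3-N1 drops to a single bond, C7-C8 goes from triple to double, and N1-N4 is the bond drawn double on both sides. At the transition state the labelled atoms bear 0.13 e less charge, signs aside, than at the reactant end of the path. Take 100 steps computed alike whose labelled atoms bear over 0.10 e less charge, signs aside, at the transition state: acetonitrile in the conductor-like model lowers the barrier in 31 of them, leaves it about the same in 36 and raises it in 33; this step is among the 31 with the lower barrier; in SMD acetonitrile lowers this step's barrier.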